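I start with what is drawn. The reactant is `N[C:9]1=[C:8](O)[C:6](=[O:1])[CH2:2]O1`, a five-membered ring. C2 is a methylene carbon. It sits between the ring oxygen and the carbonyl carbon C6. C6 carries O1. Next to C6 comes C8, which bears a hydroxyl group. C8 is doubly bonded to C9. C9 carries the amino group and is joined to the ring oxygen.

Now the product, `N[C:9]1([C:8](O)=[C:6]=[O:1])[CH2:2]O1`. C2-C6 breaks. C2-C9 forms. C2, C9 and the ring oxygen then make a three-membered ring. C9-C8 drops to a single bond. C8-C6 rises to a double bond. So C6 ends up doubly bonded on both sides, to C8 and to O1. The reacting atoms C2, C6, C8 and C9 form a ring of four atoms at the transition state.

What would one expect from this alone? The forecaster reasoned that a ring contraction that also creates a cumulated chain should put the product high above the reactant. It reasoned that the transition state should therefore lie late and that the barrier should be large. The forecaster thought that the amino and hydroxyl groups feed electrons into the double bond, so that C9 would be a poor target for the migrating carbon. It reasoned that C2 would therefore have to leave C6 before binding at C9. The forecaster argued that a free methylene would not survive, so no intermediate should appear and the path should run in one stage. For the height, the forecaster judged that the loss of conjugation and the two costly new features should set the price.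

I commit to walking the path now. I need conventions before any number. For energies: unless something else is named, an energy here is an electronic energy at B3LYP-D3(BJ)/def2-SVP in the gas phase, and a barrier is counted from the minimum at the reactant end of the path. For bonds: bond orders are Wiberg bond orders in the IAO basis.

I look at the two bonds of C2 near the start of the stretch. In the calculation, at 3% of the stretch of the path in which the bonds change the electronic energy at B3LYP-D3(BJ)/def2-SVP in the gas phase is 36.7 kcal/mol above the minimum at the reactant end of the path, with C2-C9 at 2.11 Å (bond order 0.02), C2-C6 at 1.69 Å (0.85).

Where is the top? The computed path has a barrier of 79.4 kcal/mol in electronic energy above the minimum at the reactant end of the path at B3LYP-D3(BJ)/def2-SVP in the gas phase. A single point on the same geometry gives a barrier of 79.1 kcal/mol in electronic energy above the minimum at the reactant end of the path at ωB97M-V/def2-TZVP//B3LYP-D3(BJ)/def2-SVP in the gas phase. Its place along the way: the transition state lies at 64% of the stretch of the path in which the bonds change.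

Next I look beyond the top, again at the two bonds of C2. There, at 74% of the stretch of the path in which the bonds change the electronic energy at B3LYP-D3(BJ)/def2-SVP in the gas phase is 77.6 kcal/mol above the minimum at the reactant end of the path, with C2-C9 at 1.69 Å (bond order 0.65), C2-C6 at 2.35 Å (0.14).

How do the two bonds share the way? For the breaking bond, C2-C6 reaches half of its change at 47% of the stretch of the path in which the bonds change. For the forming bond, C2-C9 reaches half of its change at 63% of that stretch.

Now I settle the accounts, one at a time. On the sequence of the two bonds, the blind forecast that C2-C6 would change before C2-C9 along the path has the numbers leaning its way: they put C2-C6 ahead, though not by enough on every measure for a firm call. The forecast that the path would run in one stage holds: along the path the bonds change in one stage. As to the place of the top: the forecast that the transition state would be late holds: judged by how far the bond changes have come, the transition state is late. That leaves the height, where the blind forecast of 55.0 kcal/mol for the barrier in electronic energy above the minimum at the reactant end of the path at B3LYP-D3(BJ)/def2-SVP in the gas phase came out 24.4 kcal/mol too low.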